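`CC(=O)O[C:4]1=[CH:3][CH2:8]S[CH2:1]1`

H8-H1 has to be made, and H8-C8 and C1-H1 have to be broken, in `CC(=O)O[C:4]1=[CH:3][CH2:8]S[CH2:1]1>>CC(=O)O[c:4]1[cH:3][cH:8]s[cH:1]1.[H][H]`. As drawn, from left to right, this step is a loss of dihydrogen from a five-membered ring (a 1,4-elimination across the ring). The reactant `CC(=O)O[C:4]1=[CH:3][CH2:8]S[CH2:1]1` is an enol acetate: its ring holds four carbons and one sulfur, and the ring double bond runs between C3 and C4. C4 carries the acetoxy group through the ester oxygen and bears no hydrogen, while C3 carries one hydrogen. C8 is a methylene carbon bonded to C3 and to the ring sulfur, and H8 is one of its two hydrogens. C1 is the other methylene carbon, bonded to C4 and to the ring sulfur, and H1 is one of its two hydrogens. The two hydrogens that depart therefore stand on the two carbons flanking the sulfur, and each of those carbons keeps a second hydrogen. The acetoxy group lies on the ring carbon next to C1, and none of its own bonds changes as drawn. H8-H1 forms, and the two hydrogens leave as one molecule, `[H][H]`. The other product is `CC(=O)O[c:4]1[cH:3][cH:8]s[cH:1]1`, a thiophene ring with the acetoxy group on C4. Written with alternating bonds, this ring shows the new pattern: C8-C3 rises to a double bond, C4-C1 rises to a double bond, and C3-C4 drops to a single bond. C1, C8 and C3 now bear one hydrogen each. Gas phase, electronic energies, barriers from the reactant at its lowest located minimum; the geometries come from B3LYP-D3(BJ)/def2-SVP. This step's barrier reads 61.6 kcal/mol at B3LYP-D3(BJ)/def2-SVP and 61.9 kcal/mol at B3LYP-D3(BJ)/def2-TZVP, a move by +0.3 kcal/mol. Eight of ten of the 149 steps of its class computed alike show a move between +0.3 kcal/mol and +1.7 kcal/mol, with a median of +0.9 kcal/mol: this step lies at the lower edge of that span. Add the class's median to a barrier at B3LYP-D3(BJ)/def2-SVP: in eight of ten or more of these steps the sum lay within 0.8 kcal/mol of the barrier at B3LYP-D3(BJ)/def2-TZVP; on a next step of the class allow for as much. Held against this step: the sum, 62.5 kcal/mol, lies 0.6 kcal/mol from the barrier at B3LYP-D3(BJ)/def2-TZVP, 61.9 kcal/mol: inside the allowance.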